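`C/[N+:1]([O-:8])=[CH:5]/C1CC1.FC(F)(F)[C:7]#[CH:6]>>C[N:1]1[O:8][CH:6]=[C:7](C(F)(F)F)[C@H:5]1C1CC1`

`CC(=O)/[CH:5]=[N+:1](/C)[O-:8].FC(F)(F)[C:7]#[CH:6]>>CC(=O)[C@@H:5]1[N:1](C)[O:8][CH:6]=[C:7]1C(F)(F)F`

Each of the two reactions drawn here, read from left to right, is a 1,3-dipolar cycloaddition of a nitrone to an alkyne.

One group is swapped between the two drawings, the one on C5, an atom that takes a new bond in the reaction: a cyclopropyl ring in the cyclopropyl member, and an acetyl group in the acetyl member, with its carbonyl carbon bonded straight to C5. The rest of the two drawings is identical. Each nitrone is a small molecule with a methyl group on N1, a formal positive charge on N1, a formal negative charge on O8, and a double bond from N1 to C5, which also carries one hydrogen. The alkyne partner is the same molecule in both members: a terminal triple bond C7-C6, with a trifluoromethyl group on C7 and a hydrogen on C6. In both reactions two bonds form, C5-C7 and O8-C6, and no bond breaks outright. C5-N1 drops to a single bond, and C7-C6 ends as a double bond. Each product is a neutral five-membered ring of N1, O8, C6, C7 and C5, in which C5 is now a stereocentre.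

Each structure is the one optimised at B3LYP-D3(BJ)/def2-SVP, whatever the level of its energy; a barrier means, for both members, the height above the separated molecules; gaps of 1.0 kcal/mol or less are left uncalled; the barriers are told in electronic energy, in the gas phase.

At M06-2X/def2-TZVP the barrier is 7.6 kcal/mol for the cyclopropyl member and 10.1 kcal/mol for the acetyl member, a gap of 2.5 kcal/mol with the cyclopropyl member as the lower.

At ωB97M-V/def2-TZVP the calculation gives 6.3 kcal/mol for the cyclopropyl member and 8.9 kcal/mol for the acetyl member; the gap is 2.6 kcal/mol, and the lower barrier is the cyclopropyl member's.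

The change from M06-2X/def2-TZVP to ωB97M-V/def2-TZVP moves the cyclopropyl member's barrier by -1.3 kcal/mol and the acetyl member's by -1.2 kcal/mol; with its sign, as the acetyl member's barrier less the cyclopropyl member's, the gap reads +2.5 kcal/mol and then +2.6 kcal/mol: a move of 0.1 kcal/mol.

Over 292 counted pairs, made of 296 reactions of this class, by size, the median move is 1.2 kcal/mol for a barrier and 0.2 kcal/mol for a gap, and eight gaps of ten move by 0.3 kcal/mol or less; of the 196 pairs whose gap is called at M06-2X/def2-TZVP, the order is kept at ωB97M-V/def2-TZVP by 182, turned round by none and too close to call for 14; this pair is among those counted.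

When a further pair of the class is taken up, the gap at ωB97M-V/def2-TZVP is usually found within 0.3 kcal/mol of the gap at M06-2X/def2-TZVP; against a gap's 0.2 kcal/mol, a barrier's own median move is 1.2 kcal/mol: twice as much or more; what is counted is how the change of level carries through a pair, not the error of either level.

For this pair the gap's move is 0.1 kcal/mol: within the 0.3 kcal/mol of eight in ten; and the order stands: the lower barrier is the cyclopropyl member's at M06-2X/def2-TZVP and at ωB97M-V/def2-TZVP.

How often such an estimate holds was counted on some computed cases of the class; for further cases it may hold less often.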